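Start at the reactant end of the path, with the drawing and nothing else. The step as drawn is `COC(=O)[C:2]1=[CH:1][C@@H:6]2[C@H](c3nccs3)C[C@H:9]1[O:8][C:3]2=O>>COC(=O)[C:2]1=[CH:9]C[C@@H](c2nccs2)[CH:6]=[CH:1]1.O=[C:3]=[O:8]`. The step drawn here, read from left to right, is a retro-Diels-Alder loss of carbon dioxide from the bicyclic adduct of a 2-pyrone and an alkene.

Read the reactant atom by atom. Six carbons make up its carbocyclic ring: C1, C2, C6, C9, a methylene carbon and the carbon that bears the thiazole ring. C1 and C2 are joined by a double bond, and the ester group stands on C2. C6 is bonded to C1 and to the thiazole-bearing carbon; C9 is bonded to C2 and to the methylene carbon. A two-atom bridge spans the ring from C6 to C9: C3, which carries a carbonyl oxygen, is bonded to C6, O8 is bonded to C9, and C3 and O8 are bonded to each other.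

On the product side stand a six-membered ring with two double bonds and a molecule of carbon dioxide, built from C3, O8 and the carbonyl oxygen. Two bonds must break for that: C6-C3 and C9-O8. The drawing asks for more. O8-C3 gains double-bond character. C1-C2 drops to a single bond. C6-C1 rises to a double bond, and C2-C9 rises to a double bond. That is a list of demands. How high the price stands, and in what sequence the breaking bonds give way, stays open.

A sceptic wants the terms of every figure stated. The level is B3LYP-D3(BJ)/def2-SVP in the gas phase and the energies are given in electronic energy, unless something else is named; a barrier is counted from the minimum at the reactant end of the path. Charges are IAO charges and bond orders are Wiberg bond orders in the IAO basis.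

Where on the path does the transition state lie? The transition state comes at 52% of the stretch of the path in which the bonds change. Judged by how far the bond changes have come at the transition state, 55% on average (under 40% early, over 60% late), the transition state is central; the per cent of the stretch says where it lies on the way, which is another measure.

Now the atoms themselves. How long are C6-C3 and C9-O8 near the top of the climb? In the calculation, 51% into the stretch of the path in which the bonds change, the electronic energy at B3LYP-D3(BJ)/def2-SVP in the gas phase stands at 31.2 kcal/mol above the minimum at the reactant end of the path; C6-C3 is 1.80 Å long (bond order 0.58), C9-O8 is 2.16 Å long (0.28).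

And how high is the climb from the reactant end? The calculation places the crest at a 31.2 kcal/mol barrier in electronic energy above the minimum at the reactant end of the path at B3LYP-D3(BJ)/def2-SVP in the gas phase. Checked once more, the climb comes out as a 37.6 kcal/mol barrier in electronic energy above the minimum at the reactant end of the path at ωB97M-V/def2-TZVP//B3LYP-D3(BJ)/def2-SVP in the gas phase.

Do C9-O8 and C6-C3 give way at once, or one after the other? Along the path C9-O8 changes before C6-C3. By the calculation's count, C9-O8 reaches half of its change at 39% of the stretch of the path in which the bonds change, and C6-C3 reaches half of its change at 59% of that stretch.

Which of the two has come further at the transition state? At the transition state, C9-O8 is further along than C6-C3. Along the path the bonds change in one stage.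

What remains of C6-C3 and C9-O8 further along the path? In the computed path, 97% into the stretch of the path in which the bonds change, the electronic energy at B3LYP-D3(BJ)/def2-SVP in the gas phase stands at 12.7 kcal/mol above the minimum at the reactant end of the path; C6-C3 is 2.36 Å long (bond order 0.09), C9-O8 is 2.47 Å long (0.02). The point at 97% of that stretch is not the path's end: its energy stands 20.5 kcal/mol above the minimum at the product end of the path. The step comes with a reaction energy of -7.8 kcal/mol in electronic energy between the minima at the two ends of the path at B3LYP-D3(BJ)/def2-SVP in the gas phase.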